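`O=C1CC[CH:8]=[C:5]1Br.O=[N+]([O-])c1cccc([C:9](=[O:7])[O:1][OH:10])c1`

Three bonds have to be made, C8-O10, C5-O10 and H10-O7, and two have to be broken, O10-H10 and O10-O1, and the labelled drawing carries them all: `O=C1CC[CH:8]=[C:5]1Br.O=[N+]([O-])c1cccc([C:9](=[O:7])[O:1][OH:10])c1>>O=C1CC[C@@H:8]2[C@@:5]1(Br)[O:10]2.O=[N+]([O-])c1cccc([C:9]([OH:7])=[O:1])c1`. As drawn, from left to right, this step is an epoxidation of an alkene by a peracid (the Prilezhaev reaction).

The alkene is `O=C1CC[CH:8]=[C:5]1Br`, a ketone built on a five-membered ring. Its double bond is C8-C5. C5 carries the bromine and stands next to the carbonyl carbon, with no hydrogen of its own; C8 carries one hydrogen and stands next to a methylene carbon. The peracid is `[O:7]=[C:9]([O:1][OH:10])c1cccc([N+](=O)[O-])c1`, a benzene ring with a nitro group meta to the peracid group. In that group C9 holds O7 by a double bond and O1 by a single bond, and O1 is joined to O10, which carries H10.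

On the product side, `O=C1CC[C@H:8]2[O:10][C@@:5]12Br` is the epoxide, a three-membered ring of two carbons and an oxygen, fused to the five-membered ring. O10 passes from O1 to C8 and C5 and is the oxygen of that new ring, and C8-C5 drops to a single bond. C5 now has four neighbours: the bromine, the carbonyl carbon, C8 and O10. The other product is `[O:1]=[C:9]([OH:7])c1cccc([N+](=O)[O-])c1`, the carboxylic acid. H10 passes from O10 to O7. C9-O7 drops to a single bond and O1-C9 rises to a double bond, with O1 as the carbonyl oxygen of the acid and O7 as its hydroxyl oxygen.

By reaction energy is meant the difference between the separate, relaxed molecules of the two sides; only the level of the energy changes: the geometries are those of B3LYP-D3(BJ)/def2-SVP; the energies are electronic, in the gas phase. From M06-2X/def2-TZVP to ωB97M-V/def2-TZVP this step's reaction energy goes from -49.2 kcal/mol to -46.8 kcal/mol; that is a shift of +2.4 kcal/mol. Within the class, over 503 counted steps, the median shift is +3.1 kcal/mol, with eight of ten between +2.5 kcal/mol and +3.8 kcal/mol; among those counted, this step lies under that span. On a further step of the class, its reaction energy at M06-2X/def2-TZVP plus 3.1 kcal/mol stands for the one at ωB97M-V/def2-TZVP, allowing 0.7 kcal/mol (how far the span above reaches from its median); what the margin covers is the shift's spread among the counted steps, not the error of either level. For this step the rule yields -49.2 kcal/mol plus 3.1 kcal/mol, that is -46.1 kcal/mol, against -46.8 kcal/mol at ωB97M-V/def2-TZVP, 0.7 kcal/mol away, inside the margin; since the margin is the span's longer side, a step beyond the end nearer the median can still lie inside it.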